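`CC(=O)/[CH:5]=[CH:8]/COC/[CH:6]=[CH:3]/[CH:1]=[CH2:7]`

What sits on the reacting atoms? An acetyl group stands on C5, and C8 is the other carbon of that double bond. C8 carries a methylene group, joined through an ether oxygen and a second methylene group to C6. C6 opens a run of four carbons, C6, C3, C1 and C7, with double bonds at C3-C6 and C7-C1, and C7 is a bare methylene end. Both C5-C8 and C3-C6 are drawn with E geometry. The reaction as drawn is `CC(=O)/[CH:5]=[CH:8]/COC/[CH:6]=[CH:3]/[CH:1]=[CH2:7]>>CC(=O)[C@@H:5]1[CH2:7][CH:1]=[CH:3][C@@H:6]2COC[C@H:8]21`.

Which bonds change? Two new carbon-carbon bonds appear on the product side, C7-C5 and C6-C8, so the two ends of the diene are both tied to the acetyl-bearing double bond in the same step. Of the three double bonds that take part, one carbon-carbon double bond remains in the product, between C1 and C3. The carbonyl group and the ether oxygen are the same on both sides.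

What does the product look like? It contains a six-membered carbocycle fused to a five-membered ring with the oxygen in it. The carbocycle runs through C5, C7, C1, C3, C6 and C8. The ether oxygen and its two methylene groups close the other ring with C6 and C8. The acetyl group stays on C5, and C5, C6 and C8 are stereocentres in the product as drawn.

What shape does the step take? The saddle point of this step has the trans shape, with the acetyl carbonyl group s-cis to the C5-C8 double bond.

How high is the barrier of this step?

Each number in a solvent rests on single points at the gas-phase geometries, in electronic energy at B3LYP-D3(BJ)/def2-SVP, and is set against the gas phase; the barrier is counted from the minimum at the reactant end of the path; up to 0.5 kcal/mol counts as about the same. In the calculation the closure of both rings carries a barrier of 13.5 kcal/mol in the gas phase.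

The conductor-like model lowers the barrier by 0.2 kcal/mol in acetonitrile and lowers it by 0.1 kcal/mol in toluene: both count as about the same as in the gas phase. SMD raises the barrier by 0.3 kcal/mol in acetonitrile and raises it by 0.3 kcal/mol in toluene: both count as about the same as in the gas phase. The conductor-like model and SMD lie within 0.5 kcal/mol of each other in the barrier, for each solvent.

Charges are IAO charges. The labelled atoms are C7, C1, C3 and C6 of the diene and C5 and C8 of the acetyl-bearing double bond, where C7-C5 and C6-C8 form, C1-C3 rises to a double bond, and C7-C1, C3-C6 and C5-C8 each drop to a single bond. At the transition state the labelled atoms bear about as much charge, signs aside, as at the reactant end of the path. Of every 100 steps computed alike whose labelled atoms bear about as much charge, signs aside, at the transition state, acetonitrile in the conductor-like model lowers the barrier in 51, leaves it about the same in 33 and raises it in 16: this step is one of the 33 with about the same barrier; in SMD acetonitrile leaves this step's barrier about the same.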